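`c1c(CN2[C:5]([c:10]3c(nc(N4CCC(CC4)N4CCCC4)[cH:1][c:6]3-[c:4]3[c:7]([F:8])ccc[cH:3]3)OCCC2)=O)cc(C(F)(F)F)cc1C(F)(F)F`

The part that moves is the fluorophenyl ring hanging off C6 of the pyridine core, turning on C6-C4: `c1c(CN2[C:5]([c:10]3c(nc(N4CCC(CC4)N4CCCC4)[cH:1][c:6]3-[c:4]3[c:7]([F:8])ccc[cH:3]3)OCCC2)=O)cc(C(F)(F)F)cc1C(F)(F)F`

No bond forms or breaks: this is a rotation about the bond that joins two aromatic rings, through the plane. Of the four atoms beside the axis, C7 bears a fluorine, C3 bears a hydrogen, C10 belongs to a fused ring and C1 bears a hydrogen. The origin of energies and geometries is OrbMol v2, a neural network potential. Note that C5, the carbonyl carbon on C10, is tied through its amide nitrogen into the medium ring, which also holds the ether oxygen on the pyridine. At the saddle point C10 faces C3 and C1 faces C7. Only this passage was computed, not the one that brings C10 past C7.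

The forecaster studied the drawing and took this passage as the easier one available, with the carbonyl meeting a hydrogen and the fluorine meeting a hydrogen. The worst contact, in the forecaster's view, was H3 pressing on C5 and its amide, which the medium ring held across the pyridine plane, presenting a broad face of atoms rather than a slim edge. The tether kept that group from swinging away, although C5 could bend out of plane and the angles at C6 and C4 could splay. The H1 to F8 contact was judged a minor extra cost, partly softened by weak electrostatic attraction, and the conjugation regained in the flat form was thought to give back only a little. The forecaster therefore put the barrier somewhat above that of a simple biaryl with a single alkyl group beside the axis. For the start, the rings were pictured as strongly twisted, with the carbonyl side dominating and some residual conjugation holding them back from a right angle.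

Now the calculation, geometry first. At the start the twist of one ring against the other is about 70°, at the transition state 2°, at the end about 75°. The forecast of 62° for the twist at the start was about 8° too narrow. The measure is gas-phase electronic energy, from the starting minimum. A climb of 13.7 kcal/mol to the saddle point is what the calculation gives. The barrier is that of one starting conformer. For the barrier the guess was 9.0 kcal/mol, 4.7 kcal/mol too low. Contacts next. Where C10 passes C3, C5···H3 closes to 2.09 Å at the transition state. At the transition state, where C1 meets C7, H1···F8 is down to 1.91 Å. At the saddle point the torsion angle C10-C6-C4-C7 comes to 177°. Then the axis and its neighbouring angle. At the start C6-C4 is 1.49 Å, at the transition state 1.51 Å, at the end 1.49 Å. At the start the angle C6-C4-C3 is 122°, at the saddle point 123°, at the end 121°. Last, the energy balance across the turn. End minus start is 0.2 kcal/mol, too little to call one the lower. The potential aims to copy ωB97M-V in def2-TZVPD.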